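What happens in this step, bond by bond, and how high is its barrier?

Let us begin with the groups around the reacting atoms, as drawn in `C[Si:1](C)(C)[O:2]/[CH:6]=[CH:5]\[C:3](c1ccoc1)=[O:7]>>C[Si:1](C)(C)[O:7]/[C:3](c1ccoc1)=[CH:5]\[CH:6]=[O:2]`. A trimethylsilyl group sits on O2, with its three methyl groups on Si1, and O2 is joined to C6. C3 carries a furan ring, attached through a ring carbon two bonds from the ring oxygen. The step drawn here, read from left to right, is a 1,5-shift of a silyl group between the two oxygens of a silyl enol ether of a 1,3-dicarbonyl compound.

Now read the reactant along its chain of five atoms: O2, C6, C5, C3 and O7. O2 stands between Si1 and C6, with a single bond to each. C6 and C5 each bear one hydrogen and share a carbon-carbon double bond. C5 is joined by a single bond to C3. C3 is the carbonyl carbon of a ketone, with O7 as its oxygen, and O7 has no other neighbour. Reactant and product are isomers.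

One bond forms and one breaks: O7-Si1 is the new bond, and O2-Si1 breaks, so the silyl group passes from one end of the chain to the other. C3-C5 rises to a double bond, and C6-O2 rises to a double bond. O7-C3 drops to a single bond, and C5-C6 drops to a single bond. The bonds within the furan ring and those from Si1 to its methyl groups stay as drawn.

In the product, C3 bears the furan ring and the silylated oxygen O7, and C6 is now an aldehyde carbon, with O2 as its carbonyl oxygen.

Electronic energies in the gas phase, barriers from the reactant at its lowest located minimum; both levels on geometries from B3LYP-D3(BJ)/def2-SVP. From B3LYP-D3(BJ)/def2-SVP to B3LYP-D3(BJ)/def2-TZVP this step's barrier goes from 10.4 kcal/mol to 11.5 kcal/mol: by +1.1 kcal/mol. The class's own record, 96 steps computed alike: a median move of +0.7 kcal/mol, eight of ten from +0.2 kcal/mol to +1.4 kcal/mol: this step lies inside that span. What to allow for on a next step of this class computed alike: 0.7 kcal/mol around the barrier at B3LYP-D3(BJ)/def2-SVP with the class's median added, as in eight of ten or more of these steps. On this step itself 10.4 kcal/mol with the median added gives 11.1 kcal/mol, 0.4 kcal/mol from the 11.5 kcal/mol at B3LYP-D3(BJ)/def2-TZVP: within that allowance; taken as it is, the barrier at B3LYP-D3(BJ)/def2-SVP misses that at B3LYP-D3(BJ)/def2-TZVP by 1.1 kcal/mol; this step is itself among the 96 steps counted.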